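For the step `C[C:4]#[N+:3][S-:6].C/[N:8]=[CH:9]/CC(F)F>>C[C:4]1=[N:3][S:6][N:8](C)[C@H:9]1CC(F)F`, what does "the barrier" amount to, and which numbers can be quoted for its one saddle point?

Two bonds have to be made, C4-C9 and S6-N8. C9-N8 drops to a single bond, and C4-N3, drawn triple on the left, is drawn double on the right. The chain C4, N3, S6 of `CC#[N+][S-]` thus closes onto the pair C9, N8 of `C/N=C/CC(F)F`. The product `CC1=NSN(C)[C@H]1CC(F)F` carries a ring of five atoms. As drawn, from left to right, this step is a 1,3-dipolar cycloaddition of a nitrile sulfide to an imine. This way round is computed here as a rival to the other one; whether partners of these two kinds take it in an experiment is not said here.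

Three questions stand open. How high does the saddle point lie above the two partners? How far does that height move from one kind of energy to the next? And what do other levels and media make of it?

Unless something else is named, an energy here is an electronic energy at ωB97M-V/def2-TZVP on geometries from B3LYP-D3(BJ)/def2-SVP in the gas phase, and a barrier is counted from the separated molecules. The calculation gives the step a barrier of 16.3 kcal/mol in electronic energy above the separated molecules at ωB97M-V/def2-TZVP//B3LYP-D3(BJ)/def2-SVP in the gas phase.

Now the kind of energy, for the same saddle point. Zero-point energy is the vibrational energy that a molecule retains even in its lowest vibrational state. Including it gives a barrier of 17.3 kcal/mol in electronic energy with zero-point energy above the separated molecules at ωB97M-V/def2-TZVP//B3LYP-D3(BJ)/def2-SVP in the gas phase. Enthalpy comes next, with a barrier of 16.8 kcal/mol in enthalpy above the separated molecules at ωB97M-V/def2-TZVP//B3LYP-D3(BJ)/def2-SVP in the gas phase. The step then shows a barrier of 28.6 kcal/mol in free energy (harmonic, 1 atm) above the separated molecules at ωB97M-V/def2-TZVP//B3LYP-D3(BJ)/def2-SVP in the gas phase. The treatment of the low modes brings a barrier of 29.5 kcal/mol in free energy (low modes after Grimme, 1 atm) above the separated molecules at ωB97M-V/def2-TZVP//B3LYP-D3(BJ)/def2-SVP in the gas phase. The change of standard state leads to a barrier of 26.7 kcal/mol in free energy (harmonic, 1 M) above the separated molecules at ωB97M-V/def2-TZVP//B3LYP-D3(BJ)/def2-SVP in the gas phase and to a barrier of 27.6 kcal/mol in free energy (low modes after Grimme, 1 M) above the separated molecules at ωB97M-V/def2-TZVP//B3LYP-D3(BJ)/def2-SVP in the gas phase. Seen as a shift, going from electronic energy to free energy (low modes after Grimme, 1 M) at B3LYP-D3(BJ)/def2-SVP in the gas phase raises the barrier, counted from the separated molecules, by 11.3 kcal/mol.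

The next question keeps the geometries and changes the level. The barrier in electronic energy above the separated molecules in the gas phase, always with the saddle point and the minima on both sides as optimised at B3LYP-D3(BJ)/def2-SVP, comes to 10.7 kcal/mol at B3LYP-D3(BJ)/def2-SVP, 11.5 kcal/mol at B3LYP-D3(BJ)/6-31G(d), 18.0 kcal/mol at M06-2X/def2-TZVP, 12.2 kcal/mol at PBE0-D3(BJ)/def2-TZVP and 16.3 kcal/mol at ωB97M-V/def2-TZVP. Against the level of the geometry itself, in electronic energy in the gas phase, the change from B3LYP-D3(BJ)/def2-SVP to B3LYP-D3(BJ)/6-31G(d)//B3LYP-D3(BJ)/def2-SVP moves the barrier, counted from the separated molecules, by 0.8 kcal/mol, which counts as about the same. Next, in electronic energy in the gas phase, the change from B3LYP-D3(BJ)/def2-SVP to PBE0-D3(BJ)/def2-TZVP//B3LYP-D3(BJ)/def2-SVP raises the barrier, counted from the separated molecules, by 1.5 kcal/mol. Last among the levels, in electronic energy in the gas phase, the change from B3LYP-D3(BJ)/def2-SVP to M06-2X/def2-TZVP//B3LYP-D3(BJ)/def2-SVP raises the barrier, counted from the separated molecules, by 7.3 kcal/mol.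

Solvent comes at the end, acetonitrile to begin with: going from the gas phase to a conductor-like polarizable continuum model of acetonitrile at B3LYP-D3(BJ)/def2-SVP, in electronic energy, raises the barrier, counted from the separated molecules, by 4.5 kcal/mol, and going from the gas phase to the SMD (solvation model based on density) continuum model of acetonitrile at B3LYP-D3(BJ)/def2-SVP, in electronic energy, raises the barrier, counted from the separated molecules, by 5.0 kcal/mol. Toluene then takes its place: going from the gas phase to a conductor-like polarizable continuum model of toluene at B3LYP-D3(BJ)/def2-SVP, in electronic energy, raises the barrier, counted from the separated molecules, by 2.3 kcal/mol, and going from the gas phase to the SMD (solvation model based on density) continuum model of toluene at B3LYP-D3(BJ)/def2-SVP, in electronic energy, raises the barrier, counted from the separated molecules, by 3.5 kcal/mol.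

The step has a reaction energy of -22.9 kcal/mol in electronic energy between the minima at the two ends of the path at B3LYP-D3(BJ)/def2-SVP in the gas phase. It also has a reaction energy of -33.2 kcal/mol in electronic energy between the minima at the two ends of the path at ωB97M-V/def2-TZVP//B3LYP-D3(BJ)/def2-SVP in the gas phase.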